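Start with what you can read off the drawing of `COC(=O)[C:8](C)=[N+:4]=[N-:3]` and `CC(C)[C:6]#[C:9]C`. What sits on the atoms that will react? C8 carries a methyl group and the ester group. N4 is the middle nitrogen, bonded to C8 and to N3, and N3 at the far end carries no group at all. And on the alkyne? C6 bears the isopropyl group and C9 bears a methyl group, with the triple bond between them. You have an alkyl group at each end of that triple bond, then, and two very different ends on the diazo molecule.

So where is the fork? Each end of the diazo molecule needs a partner on the alkyne, and you can pair them in two ways. Path 2 is drawn as `COC(=O)[C:8](C)=[N+:4]=[N-:3].CC(C)[C:6]#[C:9]C>>COC(=O)[C@@:8]1(C)[N:4]=[N:3][C:9](C)=[C:6]1C(C)C`: C8-C6 forms and N3-C9 forms. Path 1 is drawn as `COC(=O)[C:8](C)=[N+:4]=[N-:3].CC(C)[C:6]#[C:9]C>>COC(=O)[C@@:8]1(C)[N:4]=[N:3][C:6](C(C)C)=[C:9]1C`: C8-C9 forms and N3-C6 forms. Either way a ring of five atoms closes, C8-N4 drops to a single bond, and C6 and C9 end up joined by a double bond in the ring. What differs is where the groups land. In the product of path 2 the isopropyl group stands on the ring carbon next to C8, and in the product of path 1 the methyl group stands there.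

What would you predict from these structures alone? The forecaster reasoned that the isopropyl and methyl groups would both be mildly donating. It thought that neither group would polarise the triple bond strongly. The forecaster argued that the surroundings at the two ends of the diazo molecule would decide the matter. It reasoned that N3 would reach the alkyne unencumbered. It judged that any group on the alkyne carbon bonding to C8 would be pressed against the methyl and ester groups there. It thought that the branched isopropyl group would suffer from that contact worse than a methyl group. The forecaster expected that path 1 would have the lower barrier.

Unless something else is named, an energy here is an electronic energy at ωB97M-V/def2-TZVP on geometries from B3LYP-D3(BJ)/def2-SVP in the gas phase and a barrier is counted from the separated molecules. The blind forecast that path 1 would have the lower barrier does not hold: the barrier in electronic energy above the separated molecules at ωB97M-V/def2-TZVP//B3LYP-D3(BJ)/def2-SVP in the gas phase on path 1, 18.9 kcal/mol, and that on path 2, 19.4 kcal/mol, are about the same.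

Now look inside the two transition states. Both have the reacting atoms in a ring of five atoms, with the carbonyl group on C8 s-trans. How far have the new bonds come? The bond orders are of Wiberg's kind, in the IAO basis, at B3LYP-D3(BJ)/def2-SVP. Take path 2 to begin with. The optimised structure has C8-C6 at 2.30 Å and N3-C9 at 2.20 Å at the transition state of path 2. As for progress, C8-C6 has made 28% of its change in bond order, and N3-C9 has made 28% of its change in bond order.

Turn now to path 1, with its opposite pairing. Its saddle point has C8-C9 at 2.32 Å and N3-C6 at 2.18 Å at the transition state of path 1. Here C8-C9 has made 27% of its change in bond order, and N3-C6 has made 28% of its change in bond order. How do these two bonds compare? N3-C6 and C8-C9 are about equally far along at the transition state of path 1. And where do the two saddle points stand on the way from the molecules you started with to the ring? The transition state is early in both paths.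

Go back to the barriers and set them side by side. The barrier in electronic energy above the separated molecules at ωB97M-V/def2-TZVP//B3LYP-D3(BJ)/def2-SVP in the gas phase of path 2 and that of path 1 lie 0.5 kcal/mol apart, which counts as about the same. Path 1 and path 2 lie too close to name a winner. Now a second pair of barriers: the barrier in electronic energy above the separated molecules at B3LYP-D3(BJ)/def2-SVP in the gas phase on path 1, 14.7 kcal/mol, and that on path 2, 15.2 kcal/mol, are about the same. And what about the two rings at the end of the paths? The reaction energy in electronic energy between the separate, relaxed molecules of the two sides at ωB97M-V/def2-TZVP//B3LYP-D3(BJ)/def2-SVP in the gas phase on path 1, -49.5 kcal/mol, and that on path 2, -49.0 kcal/mol, are about the same.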